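Partner A is `[CH:8]#[N+:7][NH-:6]`, which bears N6, N7 and C8, and partner B is `[CH2:4]=[C:3](C)C(=O)N(C)C`, which bears C3 and C4. In partner A the three labelled atoms lie in a row: C8 carries one hydrogen, N7 the formal positive charge, and N6 one hydrogen and the formal negative charge. In partner B, C4 is a plain methylene end, while C3 carries a methyl group and the carbonyl carbon of the dimethylamide group.

Which bonds have to change? The product `CN(C)C(=O)[C@:3]1(C)[CH:8]=[N:7][NH:6][CH2:4]1` holds a ring of five atoms, so each end of partner A must join one alkene carbon. C8-C3 forms and N6-C4 forms. C3-C4 drops to a single bond, and C8-N7 is drawn as a double bond in the product. C3 ends up with four carbon neighbours.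

What would one expect from the drawings alone? The forecaster reasoned that the amide group draws electron density mainly from C4, so that the negatively charged N6 should find a good partner there. It reasoned that C3 has little room, since it carries two groups, and that C8-C3 should therefore stay long. N6-C4 was expected to be the shorter contact and the further along of the two. For the barrier, the forecaster assumed a small electronic part, and it expected the cost of bringing two molecules together and of building the quaternary centre to come on top.

How does the saddle point look? The reacting atoms form a ring of five atoms there, with the amide carbonyl group s-trans to the C3-C4 double bond, and the optimised structure has 2.32 Å for C8-C3 and 2.40 Å for N6-C4 at the transition state. For the carbon-carbon contact, the forecast of 2.30 Å for C8-C3 was 0.02 Å too short, which counts as a hit. The forecast of 2.20 Å for N6-C4 was 0.20 Å too short.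

How far has each new bond come? A word on the measures: the charges are IAO charges and the bond orders are of Wiberg's kind, in the IAO basis, at B3LYP-D3(BJ)/def2-SVP. By these, the bond order of C8-C3 at the transition state, 0.24, and that of N6-C4, 0.24, are about the same. On the question of which bond is further on, the blind forecast that N6-C4 would be further along than C8-C3 at the transition state does not hold: C8-C3 and N6-C4 are about equally far along at the transition state. As to the position on the path, this is an early transition state.

What does it cost to bend each partner into shape? For all energies, energies are given in free energy (low modes after Grimme, 1 M) at ωB97M-V/def2-TZVP//B3LYP-D3(BJ)/def2-SVP in the gas phase, unless something else is named, and a barrier is counted from the separated molecules. In the calculation, the 11.8 kcal/mol of electronic energy to distort partner A, the 6.3 kcal/mol of electronic energy to distort partner B and the electronic interaction energy of -13.7 kcal/mol between them add up to the barrier of 4.4 kcal/mol in electronic energy above the separated molecules at B3LYP-D3(BJ)/def2-SVP in the gas phase.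

How high is the climb in free energy? The calculation gives a 19.9 kcal/mol barrier in free energy (low modes after Grimme, 1 M) above the separated molecules at ωB97M-V/def2-TZVP//B3LYP-D3(BJ)/def2-SVP in the gas phase. Set against that value, the blind forecast of 24.0 kcal/mol for the barrier in free energy (low modes after Grimme, 1 M) above the separated molecules at ωB97M-V/def2-TZVP//B3LYP-D3(BJ)/def2-SVP in the gas phase was 4.1 kcal/mol too high.

Where does the step end? The closed ring lies at a -46.7 kcal/mol reaction energy in free energy (low modes after Grimme, 1 M) between the separate, relaxed molecules of the two sides at ωB97M-V/def2-TZVP//B3LYP-D3(BJ)/def2-SVP in the gas phase.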